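Which bonds have to be made and broken on the way across `CO[C:9](C(=[OH+])[C:1](OC)=[CH2:6])=[CH2:7]>>CO[C+:9]1C(O)=[C:1](OC)[CH2:6][CH2:7]1`? As drawn, from left to right, this step is a Nazarov cyclisation.

One bond has to be made: C7-C6, between the two methylene ends. No bond is broken outright. C7-C9 drops to a single bond, and C1-C6 drops to a single bond, so each of these pairs of atoms stays joined.

What is the reactant? The species `[CH2:7]=[C:9](OC)C(=[OH+])[C:1](=[CH2:6])OC` is an open chain of five carbons, running C7, C9, an unlabelled middle carbon, C1, C6, with no ring anywhere. The middle carbon is a carbonyl carbon protonated on oxygen, and that oxygen is drawn with the positive charge.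

What sits at the reacting atoms? C9 and C1 flank the middle carbon, and each bears one methoxy group. C9 is doubly bonded to its methylene end C7, and C1 to its methylene end C6. C6 and C7 each bear two hydrogens and no other group. Read without the labels, the two arms of the chain are identical.

Does any atom enter or leave? None does: both sides hold the same atoms and a single positive charge, and the hydrogen on oxygen stays where it is.

What is new in the product? The species `CO[C:1]1=C(O)[C+:9](OC)[CH2:7][CH2:6]1` holds a ring of five carbons, closed by the new bond C7-C6. C9 now bears the formal positive charge beside its methoxy group. The former carbonyl carbon carries a neutral hydroxyl group and is drawn doubly bonded to C1.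

Counted from the reactant at its lowest located minimum: electronic energies, gas phase, geometries from B3LYP-D3(BJ)/def2-SVP throughout. -0.9 kcal/mol: by so much this step's barrier moves from M06-2X/def2-TZVP, 17.4 kcal/mol, to ωB97M-V/def2-TZVP, 16.5 kcal/mol. The class's own record, 130 steps computed alike: a median move of -0.7 kcal/mol, eight of ten from -1.4 kcal/mol to -0.2 kcal/mol: this step lies inside that span. Add the class's median to a barrier at M06-2X/def2-TZVP: in eight of ten or more of these steps the sum lay within 0.7 kcal/mol of the barrier at ωB97M-V/def2-TZVP; on a next step of the class allow for as much. This step's own sum, 16.7 kcal/mol, misses its barrier at ωB97M-V/def2-TZVP by 0.2 kcal/mol: within the allowance; without the median added the miss is 0.9 kcal/mol; this step is one of the 130 steps counted.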